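What could the forecaster see, and what was hidden? It saw the drawn reactant `[H]/N=[CH:3]/[O:5][CH2:9][O:2]C`, the two products `[O:5]=[CH2:9]` and `[H]/N=[CH:3]/[O:2]C`, and the list of bonds that change. It saw no energy, no distance and no bond order from the calculation.

The drawings themselves say this. C3-O2 forms. C3-O5 breaks and C9-O2 breaks. C9-O5 rises to a double bond. The four reacting atoms C3, O5, C9 and O2 make a ring of four atoms at the saddle point.

How high should the barrier be? The forecaster reasoned that a four-membered cyclic array is poorly aligned for orbital overlap, so that the barrier should be high. It thought that polar help could ease the climb: the lone pair on the methoxy oxygen could attack the imidate carbon, and the methylene carbon could bear partial positive character as its oxygen leaves. The forecaster judged that this help would bring the barrier down without removing the geometric cost of the small ring.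

Where should the transition state lie? The forecaster reasoned that the step should have no strong driving force toward either side, so that the transition state should be central. It expected both breaking bonds to be stretched to roughly the same extent. The forecaster thought that the bond from the methylene carbon to the methoxy oxygen might be stretched slightly more, because that carbon was thought to carry positive charge better.

What has to be known next is the geometry. The calculation gives C3-O2 at 1.68 Å and C3-O5 at 1.86 Å and C9-O2 at 1.58 Å at the transition state. For the two breaking bonds set side by side, C9-O2 at the transition state, 1.58 Å, is shorter than C3-O5, 1.86 Å.

Distances alone do not say how far a bond has changed, so a measure is needed: the bond orders are of Wiberg's kind, in the IAO basis and the charges are IAO charges, at B3LYP-D3(BJ)/def2-SVP on the data set's geometries. On the breaking bonds the calculation finds that C3-O5 has made 62% of its change in bond order at the transition state, and C9-O2 has made 29% of its change in bond order. These bonds are thus less evenly stretched than the forecaster expected, and its guess that C9-O2 might be stretched more did not hold. For the forming bond, C3-O2 has made 52% of its change in bond order. Over all of them, on average the three forming and breaking bonds stand at 48% of their change in bond order. The calculation also gives a synchronicity of 0.80 at the transition state.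

Now the energies, and with them the question of what they mean: barriers are counted from the reactant as the data set optimised it on its own; unless something else is named they are given in electronic energy, in the gas phase, at B3LYP-D3/TZVP. The energies are the RGD1 data set's own, at B3LYP-D3/TZVP; the set assigned the saddle point to this reaction with a trained classifier and reports no path followed from it at a DFT level; bond orders and charges are ours, at B3LYP-D3(BJ)/def2-SVP on the data set's geometries. The climb comes out as a 57.7 kcal/mol barrier in electronic energy at B3LYP-D3/TZVP in the gas phase (above the reactant as the data set optimised it on its own). Between the two sides the calculation gives a reaction energy of 10.4 kcal/mol in electronic energy at B3LYP-D3/TZVP in the gas phase (between the molecules of the two sides, each as the data set optimised it on its own). At this level, in electronic energy and with the products apart, the step is more uphill than the guess of no strong driving force suggested. The way back has a 47.3 kcal/mol reverse barrier in electronic energy at B3LYP-D3/TZVP in the gas phase (above the separate products, each as the data set optimised it on its own).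

What became of each guess? On the barrier: the blind forecast of 40.0 kcal/mol for the barrier in electronic energy at B3LYP-D3/TZVP in the gas phase (above the reactant as the data set optimised it on its own) came out 17.7 kcal/mol too low. On where the saddle point lies: the blind forecast that the transition state would be central holds: the transition state is central. On the bond at the imidate carbon: the blind forecast of 1.90 Å for C3-O5 at the transition state came out 0.04 Å too long, which counts as a hit. On the bond at the methylene carbon: the forecast of 1.98 Å for C9-O2 came out 0.40 Å too long.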